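I begin with what is drawn. The reaction as drawn is `C[C:1]#[N+:6][CH2-:7].COc1cccc([C:4]#[C:9]C)c1>>COc1cccc([C:4]2=[C:9](C)[CH2:7][N:6]=[C:1]2C)c1`. I take the reacting atoms one at a time. C1 carries a methyl group and is joined to N6. N6 bears the formal positive charge. C7 is a methylene end on N6, and it bears the formal negative charge. So C1, N6 and C7 make a chain of three atoms, with a methyl group at one end only. In the second partner, C4 and C9 are the two alkyne carbons. C4 carries the aryl ring, and that ring has a methoxy group in the meta position. C9 carries a methyl group.

As drawn, from left to right, this step is a 1,3-dipolar cycloaddition of a nitrile ylide to an alkyne.

Now I write down what must change. Two bonds form: C1-C4 and C7-C9. Each joins an end of the chain to an alkyne carbon. C1 goes to C4, the carbon with the aryl ring, and C7 goes to C9, the carbon with the methyl group. The drawn product holds a five-membered ring. Going round it I meet C1, C4, C9, C7 and N6. C4-C9 is drawn triple in the alkyne and double in the ring, and C1-N6 likewise goes from triple to double. The formal charges on N6 and C7 are gone in the product.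

That is what the drawing offers. For numbers I fix the terms. Barriers are counted from the complex of the two partners; unless something else is named they are given in electronic energy, in the gas phase, at B3LYP-D3(BJ)/def2-SVP. The bond orders are of Wiberg's kind, in the IAO basis and the charges are IAO charges.

Where does the transition state lie? The transition state comes at 28% of the stretch of the path in which the bonds change. How high is the climb to it? The calculation finds a 14.8 kcal/mol barrier in electronic energy above the complex of the two partners at B3LYP-D3(BJ)/def2-SVP in the gas phase. Beside it stands a 15.6 kcal/mol barrier in electronic energy above the complex of the two partners at ωB97M-V/def2-TZVP//B3LYP-D3(BJ)/def2-SVP in the gas phase. How much of their change in bond order have the two forming bonds made there? The two forming bonds have made 18% of their change in bond order at the transition state, on average: by that measure (under 40% early, over 60% late) it is early; where it lies on the way, in per cent of the stretch, is another measure. The path runs in one stage.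

I go on along the path and look at C1 and C4, then at C7 and C9. At 51% of the stretch of the path in which the bonds change the electronic energy at B3LYP-D3(BJ)/def2-SVP in the gas phase is 5.4 kcal/mol above the complex of the two partners, with C1-C4 at 2.22 Å (bond order 0.44), C7-C9 at 2.13 Å (0.56). I keep my eyes on the same four atoms: C1, C4, C7 and C9. At 98% of that stretch the energy is -59.3 kcal/mol, with C1-C4 at 1.65 Å (bond order 0.96), C7-C9 at 1.56 Å (0.98). At 98% of that stretch the path is not yet at its end: the energy there lies 22.5 kcal/mol above the minimum at the product end of the path. For the whole step the calculation has a reaction energy of -81.8 kcal/mol in electronic energy between the minima at the two ends of the path at B3LYP-D3(BJ)/def2-SVP in the gas phase. With the geometries unchanged, a better level, ωB97M-V/def2-TZVP, gives this step a reaction energy of -88.8 kcal/mol.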